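Start at the reactant end, with two separate molecules and every bond as drawn. The change on the page is `Fc1cccc(/[CH:2]=[S+:7]/[O-:8])c1.CS[CH:1]=[CH2:6]>>CS[C@@H:1]1[C@@H:2](c2cccc(F)c2)[S:7][O:8][CH2:6]1`. The step drawn here, read from left to right, is a 1,3-dipolar cycloaddition of a sulfine (a thiocarbonyl oxide) to an alkene.

Take the sulfine `[O-:8]/[S+:7]=[CH:2]/c1cccc(F)c1` to begin with. C2 carries a hydrogen and a fluorophenyl ring, and it is double-bonded to S7. S7 carries a formal plus charge and is joined to O8, which carries a formal minus charge. So C2, S7 and O8 make a chain of three atoms, with the charges sitting on S7 and O8. Now the alkene `[CH2:6]=[CH:1]SC`. C1 carries a hydrogen and the methylthio group, C6 is a plain methylene end, and the two are joined by a double bond.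

Next, match the ends. The drawing joins C2 to C1 and O8 to C6, so two bonds form, C2-C1 and O8-C6. C2-S7 drops to a single bond, and C1-C6 drops to a single bond. The formal charges on S7 and O8 are gone in the drawn product. That product holds a five-membered ring made of three carbons, one sulfur and one oxygen. The methylthio group stays on C1 and the fluorophenyl ring stays on C2, so the two substituents end up on neighbouring ring carbons.

Two things stay open for anyone planning this step: where the transition state lies, and how high it stands. The numbers need their ground rules. What follows is electronic energy at B3LYP-D3(BJ)/def2-SVP in the gas phase wherever nothing else is named, with each barrier counted from the complex of the two partners. By bond order is meant the Wiberg bond order in the IAO basis, by charge the IAO charge.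

Now put a ruler on C2-C1 and O8-C6. 2% into the stretch of the path in which the bonds change, the electronic energy at B3LYP-D3(BJ)/def2-SVP in the gas phase stands at 9.6 kcal/mol above the complex of the two partners; C2-C1 is 2.72 Å long (bond order 0.05), O8-C6 is 2.49 Å long (0.07).

Where does the transition state lie? The transition state comes at 47% of the stretch of the path in which the bonds change. Judged by how far the bond changes have come, the transition state is early. The path has a single stage. On this path the transition state is exo, with the methylthio group as the reference group.

How high is the barrier? The calculation gives a barrier in electronic energy above the complex of the two partners at B3LYP-D3(BJ)/def2-SVP in the gas phase that comes to 20.6 kcal/mol. Beside it stands a barrier in electronic energy above the complex of the two partners at ωB97M-V/def2-TZVP//B3LYP-D3(BJ)/def2-SVP in the gas phase that comes to 28.3 kcal/mol.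

Look again at C2-C1 and O8-C6. 51% into the stretch of the path in which the bonds change, the electronic energy at B3LYP-D3(BJ)/def2-SVP in the gas phase stands at 20.4 kcal/mol above the complex of the two partners; C2-C1 is 2.28 Å long (bond order 0.38), O8-C6 is 1.95 Å long (0.48). At 51% of that stretch the path is not yet at its end: the energy there lies 48.2 kcal/mol above the minimum at the product end of the path. The step comes out with a reaction energy of -27.8 kcal/mol in electronic energy between the minima at the two ends of the path at B3LYP-D3(BJ)/def2-SVP in the gas phase.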